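Start with what hangs on the reacting atoms in the step as drawn: `[N-:6]=[N+:1]=[O:3].CCC/[CH:4]=[CH:5]\C>>CCC[C@@H:4]1[O:3][N:1]=[N:6][C@@H:5]1C`. C4 carries a propyl chain and C5 a methyl group, and each of these two carbons also holds one hydrogen. The other partner, `[N-:6]=[N+:1]=[O:3]`, has no substituents at all: it is a chain of three atoms, with O3 on one end, N1 in the middle and N6 on the other end, a formal plus charge on N1 and a formal minus charge on N6. O3 forms a new bond to C4, on the propyl side, and N6 forms a new bond to C5, on the methyl side. C4-C5 drops to a single bond, and O3-N1 drops to a single bond. The product is drawn as a five-membered ring of C4, O3, N1, N6 and C5, with N1 and N6 joined by a double bond and the formal charges gone.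

The step drawn here, read from left to right, is a 1,3-dipolar cycloaddition of nitrous oxide to an alkene.

Anyone planning around this step has three things to ask. How high is the barrier? What is the reaction energy? How far apart do those numbers stand from one level of theory to the next?

To begin, here the level is B3LYP-D3(BJ)/def2-SVP in the gas phase, energies are told in electronic energy and a barrier is measured from the separated molecules, save where something else is named. That same level supplied the geometries of the saddle point and of the minima on both sides, and the other levels are single points on those geometries. At the saddle point the reacting atoms form a ring of five atoms. The calculation gives this step a barrier that comes to 22.3 kcal/mol in electronic energy above the separated molecules at B3LYP-D3(BJ)/def2-SVP in the gas phase. For the whole step there is a reaction energy that comes to -9.3 kcal/mol in electronic energy between the separate, relaxed molecules of the two sides at B3LYP-D3(BJ)/def2-SVP in the gas phase.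

The first stop is the same level with its dispersion term left out. That single point yields a barrier that comes to 26.9 kcal/mol in electronic energy above the separated molecules at B3LYP/def2-SVP//B3LYP-D3(BJ)/def2-SVP in the gas phase. Its figure for the whole step is a reaction energy that comes to -5.4 kcal/mol in electronic energy between the separate, relaxed molecules of the two sides at B3LYP/def2-SVP//B3LYP-D3(BJ)/def2-SVP in the gas phase. At B3LYP-D3(BJ)/def2-SVP, in electronic energy, the D3(BJ) dispersion term lowers the barrier, counted from the separated molecules, by 4.6 kcal/mol.

Now both the functional and the basis set change. This single point puts the step at a barrier that comes to 25.3 kcal/mol in electronic energy above the separated molecules at M06-2X/6-31G(d)//B3LYP-D3(BJ)/def2-SVP in the gas phase. Start to finish, it comes with a reaction energy that comes to -19.9 kcal/mol in electronic energy between the separate, relaxed molecules of the two sides at M06-2X/6-31G(d)//B3LYP-D3(BJ)/def2-SVP in the gas phase. Set against B3LYP-D3(BJ)/def2-SVP, M06-2X/6-31G(d)//B3LYP-D3(BJ)/def2-SVP raises the barrier, counted from the separated molecules, by 3.0 kcal/mol; both barriers are in electronic energy in the gas phase.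

One level remains, again with its own functional and basis set. Here the step has a barrier that comes to 27.7 kcal/mol in electronic energy above the separated molecules at ωB97M-V/def2-TZVP//B3LYP-D3(BJ)/def2-SVP in the gas phase. The same single points yield a reaction energy that comes to -14.4 kcal/mol in electronic energy between the separate, relaxed molecules of the two sides at ωB97M-V/def2-TZVP//B3LYP-D3(BJ)/def2-SVP in the gas phase. Set against B3LYP-D3(BJ)/def2-SVP, ωB97M-V/def2-TZVP//B3LYP-D3(BJ)/def2-SVP raises the barrier, counted from the separated molecules, by 5.4 kcal/mol; both barriers are in electronic energy in the gas phase.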